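In `COC(=O)[N-:8][N+:2](C)=[CH2:4].CO[CH:1]=[CH2:5]>>COC(=O)[N:8]1[N:2](C)[CH2:4][CH2:5][C@H:1]1OC` the new bonds to make are C4-C5 and N8-C1; C4-N2 drops to a single bond, and C5-C1 drops to a single bond. The step drawn here, read from left to right, is a 1,3-dipolar cycloaddition of an azomethine imine to an alkene. The azomethine imine is a small open-chain molecule with its two formal charges drawn on neighbouring nitrogens. N2 carries the positive charge, a methyl group and the double bond to the methylene carbon C4. N8 carries the negative charge and a methoxycarbonyl group. The alkene is a two-carbon unit with a methoxy group at one end: C1 bears that methoxy oxygen and one hydrogen, and C5 is a methylene end with two hydrogens. The pairing as drawn is C4 with C5 and N8 with C1, so the methylene carbon of the azomethine imine meets the methylene end of the alkene, and the nitrogen with the methoxycarbonyl group meets the carbon with the methoxy group. N2 takes part in neither new bond. Nothing leaves: every atom of the two molecules ends up in the product. That product holds a new saturated five-membered ring of N8, N2, C4, C5 and C1, with the two nitrogens side by side and neutral. C1 is now a stereocentre, drawn as one configuration, bearing the methoxy group, its hydrogen, N8 and C5. Electronic energies in the gas phase, barriers from the complex of the two partners; both levels on geometries from B3LYP-D3(BJ)/def2-SVP. The two molecules first bind to a complex that lies 3.6 kcal/mol below them at B3LYP-D3(BJ)/def2-SVP; the saddle point lies above that complex and 0.6 kcal/mol below the separated molecules: hence the barriers here count from the complex. One caution: in a basis of this size each partner borrows the other's basis functions once the two are close, which lowers the complex and the transition state by a few kcal/mol against the separated molecules (basis-set superposition). At B3LYP-D3(BJ)/def2-SVP this step's barrier is 3.0 kcal/mol, at B3LYP-D3(BJ)/def2-TZVP 4.9 kcal/mol: a move by +1.9 kcal/mol. Eight of ten of the 133 steps of its class computed alike show a move between +1.6 kcal/mol and +2.9 kcal/mol, with a median of +2.3 kcal/mol: this step lies inside that span. Add the class's median to a barrier at B3LYP-D3(BJ)/def2-SVP: in eight of ten or more of these steps the sum lay within 0.7 kcal/mol of the barrier at B3LYP-D3(BJ)/def2-TZVP; on a next step of the class allow for as much. On this step itself 3.0 kcal/mol with the median added gives 5.3 kcal/mol, 0.4 kcal/mol from the 4.9 kcal/mol at B3LYP-D3(BJ)/def2-TZVP: within that allowance; with nothing added the two barriers lie 1.9 kcal/mol apart; this step is one of the 133 steps counted.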